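`CC(C)/[CH:1]=[S+:6]/[O-:3].C[C:9](C(F)F)=[CH2:7]`

Look at the two partners before anything else. The first is the same in all four reactions, `CC(C)/[CH:1]=[S+:6]/[O-:3]`. Its C1 carries one hydrogen and an isopropyl group and is double-bonded to S6, and S6 holds O3, with a formal plus on sulfur and a formal minus on oxygen. The second partner is an alkene with a bare methylene end, C7, and a substituted end, C9. C9 bears a methyl group and one further group, and that further group is the only thing that changes from reaction to reaction. It sits directly on a reacting atom, on the carbon that has to pick up O3.

The difluoromethyl case shows what happens to the atoms: `CC(C)/[CH:1]=[S+:6]/[O-:3].C[C:9](C(F)F)=[CH2:7]>>CC(C)[C@@H:1]1[S:6][O:3][C@@:9](C)(C(F)F)[CH2:7]1`. Two bonds form in every member. C1-C7 forms between the carbon of the first partner and the methylene end, and O3-C9 forms between the oxygen and the substituted end. C1-S6 drops to a single bond, and C7-C9 drops to a single bond. The product ring holds five atoms: C1, S6, O3, C9 and C7.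

As drawn, the four alkenes fall into two pairs. In `[CH2:7]=[C:9](C)C(F)F` and `[CH2:7]=[C:9](C)C(F)(F)F` the group on C9 is a carbon bearing fluorine: two fluorines and one hydrogen in the difluoromethyl group, three fluorines in the trifluoromethyl group. In `[CH2:7]=[C:9](C)C1CC1` and `[CH2:7]=[C:9](C)c1ncco1` the group on C9 is a ring. The cyclopropyl group is a three-membered ring of carbon alone. The oxazol-2-yl group is a five-membered ring joined through the carbon that lies between its nitrogen and its oxygen. Of the four, the oxazol-2-yl group alone puts a ring double bond right next to the C7-C9 double bond.

What would someone guess from these drawings alone? The forecaster reasoned that the oxygen would be the poorer bond former. It reasoned that the C1-C7 bond would be more developed than the O3-C9 bond at the transition state. The forecaster thought that C9 would then carry a share of positive character. Anything that eases that charge should bring the barrier down, and anything that pulls electrons away should push it up. The forecaster judged that the cyclopropyl group would feed electrons toward C9 through its bent bonds and expected that it would give the lowest barrier. The oxazol-2-yl ring was expected to spread the charge at C9 through conjugation with the double bond, and it should sit clearly below both fluorinated groups. The difluoromethyl group should pull electrons from C9 and push the barrier up. The forecaster expected that the trifluoromethyl group would do the same more strongly and give the highest barrier of the four.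

Time to put energies on this. The level is ωB97M-V/def2-TZVP//B3LYP-D3(BJ)/def2-SVP in the gas phase and the energies are given in electronic energy, unless something else is named; a barrier is counted from the separated molecules. The members are compared by their endo transition states, and the exo ones are left out. Endo and exo go by the alkene's methyl group here, and not by the group that is varied.

Now the barriers themselves. The blind forecast that the barriers would rise in the order the cyclopropyl member, the oxazol-2-yl member, the difluoromethyl member and the trifluoromethyl member holds as far as the calculation tells them apart: in rising order of the barrier in electronic energy above the separated molecules at ωB97M-V/def2-TZVP//B3LYP-D3(BJ)/def2-SVP in the gas phase: the oxazol-2-yl member, 15.5 kcal/mol, and the difluoromethyl member, 16.3 kcal/mol, and the cyclopropyl member, 16.5 kcal/mol, about the same; the trifluoromethyl member, 18.1 kcal/mol. That makes a range of 2.6 kcal/mol between the lowest and the highest value of the barrier in electronic energy above the separated molecules at ωB97M-V/def2-TZVP//B3LYP-D3(BJ)/def2-SVP in the gas phase in the series. Beside it stands a range of 3.3 kcal/mol between the lowest and the highest value of the barrier in electronic energy above the separated molecules at B3LYP-D3(BJ)/def2-SVP in the gas phase in the series.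

With the barriers in hand, I want to see what else moves from one alkene to the next, one quantity at a time. Does the reaction energy go along with the barrier here? For the four ring closures, in rising order of the reaction energy in electronic energy between the separate, relaxed molecules of the two sides at ωB97M-V/def2-TZVP//B3LYP-D3(BJ)/def2-SVP in the gas phase: the cyclopropyl member, -38.6 kcal/mol, and the difluoromethyl member, -38.4 kcal/mol, and the trifluoromethyl member, -37.8 kcal/mol, about the same; the oxazol-2-yl member, -35.8 kcal/mol.

The next place to look is the transition state itself. The bond orders are of Wiberg's kind, in the IAO basis and the charges are IAO charges, at B3LYP-D3(BJ)/def2-SVP. In the calculation, the transition state is early in all four members.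

Start with O3-C9, the contact right beside the group that varies. In the optimised structures, in rising order of the length of O3-C9 at the transition state: the trifluoromethyl member, 2.26 Å, and the difluoromethyl member, 2.28 Å, about the same; the cyclopropyl member, 2.39 Å; the oxazol-2-yl member, 2.49 Å.

How far has each new bond come in each member? The two fluorinated partners are up now. C1-C7 stands at 40% of its change in bond order at the transition state of the difluoromethyl member, and O3-C9 stands at 26% of its change in bond order. For the other one, C1-C7 stands at 39% of its change in bond order at the transition state of the trifluoromethyl member, and O3-C9 stands at 27% of its change in bond order.

The ring groups are next, with the cyclopropyl member in front. At the transition state of the cyclopropyl member, C1-C7 is further along than O3-C9. In figures, C1-C7 stands at 40% of its change in bond order at the transition state of the cyclopropyl member, and O3-C9 stands at 23% of its change in bond order.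

On to the oxazol-2-yl member. C1-C7 stands at 45% of its change in bond order at the transition state of the oxazol-2-yl member, and O3-C9 stands at 19% of its change in bond order. Put as a plain statement, C1-C7 is further along than O3-C9 at the transition state of the oxazol-2-yl member.

Charges are the remaining quantity, and the oxygen comes up now, the atom drawn with the formal minus. In the calculation, in rising order of the charge on O3 at the transition state: the cyclopropyl member, -0.77 e, and the oxazol-2-yl member, -0.76 e, and the difluoromethyl member, -0.75 e, about the same; the trifluoromethyl member, -0.72 e.

The carbon that carries the varied group is the other atom of that contact. The fluorinated pair gives a charge of 0.06 e on C9 at the transition state of the difluoromethyl member, and beside it a charge of 0.03 e on C9 at the transition state of the trifluoromethyl member. The ring pair gives a charge of 0.10 e on C9 at the transition state of the cyclopropyl member, and beside it a charge of 0.05 e on C9 at the transition state of the oxazol-2-yl member.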